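Look at the groups on and beside the reacting atoms in this reaction: `COC(=O)[C:10]1=[CH:7][C@@H:3]2[C:1](=O)[O:5][C@H:11]1[CH:6]=[C:4]2c1ccco1>>COC(=O)[c:10]1[cH:7][cH:3][c:4](-c2ccco2)[cH:6][cH:11]1.O=[C:1]=[O:5]`. As drawn, from left to right, this step is a retro-Diels-Alder loss of carbon dioxide from the bicyclic adduct of a 2-pyrone and an alkyne.

What sits at the two bridgeheads of the reactant? C3 and C11 each carry one hydrogen. C3 is bonded to C1, the carbonyl carbon of a lactone, and C11 is bonded to O5, the ring oxygen of that lactone. C1 and O5 are bonded to each other, and that pair forms one of the three two-atom bridges. Beside C3 stands C4, which bears a furan ring, joined through the carbon next to the furan oxygen. C4 is double-bonded to C6, and C6 is bonded to C11. Beside C11 stands C10, which bears a methyl ester group. C10 is double-bonded to C7, and C7 is bonded to C3.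

And on the product side? You have two molecules. One is carbon dioxide, made of C1, O5 and the lactone's carbonyl oxygen. The other is a methyl benzoate with its benzene ring built from the carbons of the two remaining bridges and the bridgeheads, and with the furan ring on C4, para to the ester on C10.

Which bonds are gone? C3-C1 and C11-O5 break. Which are new? No bond joins two atoms that were apart in the reactant. C1-O5 rises to a double bond. C3-C7, C3-C4, C10-C11 and C11-C6 gain double-bond character. C7-C10 and C4-C6, drawn double in the reactant, are ring bonds of the benzene in the product.

Each reaction energy is taken between the separate, relaxed molecules of the two sides; the geometries come from B3LYP-D3(BJ)/def2-SVP and stay the same at both levels; all energies are electronic energies in the gas phase. At B3LYP-D3(BJ)/def2-SVP this step's reaction energy is -46.5 kcal/mol; at ωB97M-V/def2-TZVP it is -42.8 kcal/mol: a shift of +3.7 kcal/mol. Within the class, over 367 counted steps, shifts run from +3.0 kcal/mol to +4.4 kcal/mol in eight cases of ten, with a median of +3.6 kcal/mol; this step, one of those counted, lies inside that span. For a further step in this class, add 3.6 kcal/mol to its reaction energy at B3LYP-D3(BJ)/def2-SVP to estimate the one at ωB97M-V/def2-TZVP; the margin is 0.8 kcal/mol, as far as that span reaches from the median; the margin tells how well the one level can stand in for the other in this class, not how accurate either is. Applied to this step, the rule turns -46.5 kcal/mol into -42.9 kcal/mol (plus 3.6 kcal/mol); the calculation at ωB97M-V/def2-TZVP has -42.8 kcal/mol, 0.1 kcal/mol away, inside the margin.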